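`COC(=O)[CH:7]=[N+:8]=[N-:9].C[C:3]([N+](=O)[O-])=[CH2:1]`

The ring of atoms in which the bonds change has five members at the saddle point: C7, N8 and N9 from one molecule, C3 and C1 from the other. Here is the step with its labels, for my own reference: `COC(=O)[CH:7]=[N+:8]=[N-:9].C[C:3]([N+](=O)[O-])=[CH2:1]>>COC(=O)[C@@H:7]1[N:8]=[N:9][C@:3](C)([N+](=O)[O-])[CH2:1]1`. As drawn, from left to right, this step is a 1,3-dipolar cycloaddition of a diazo compound to an alkene.

Start with the molecule `COC(=O)[CH:7]=[N+:8]=[N-:9]`, methyl diazoacetate. Its reacting chain is C7, N8, N9: C7 is double-bonded to N8, and N8 is double-bonded to N9. The formal plus charge stands on N8, the formal minus charge on N9. C7 carries one hydrogen and the methyl ester group, attached through the carbonyl carbon. N8 and N9 carry nothing else.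

Now the other molecule, `[CH2:1]=[C:3](C)[N+](=O)[O-]`, a three-carbon alkene bearing a nitro group. Its double bond joins C1 and C3. C1 is a methylene end: two hydrogens and no substituent. C3 is the substituted end, with a methyl group and the nitro group on it, the nitro group bound through its nitrogen. Note to self: the formal charges inside the nitro group stay as drawn on both sides of the arrow.

Bond bookkeeping. Two bonds form. C7-C1 is a new bond, joining the diazo carbon to the methylene end. N9-C3 is the other new bond, joining the terminal nitrogen to the substituted end. As drawn, nothing breaks outright. C7-N8 drops to a single bond. C1-C3 drops to a single bond. N8-N9 is drawn double on both sides of the arrow, while the formal charges on N8 and N9 are gone from the product.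

The product is `COC(=O)[C@H:7]1[CH2:1][C@@:3](C)([N+](=O)[O-])[N:9]=[N:8]1`, with a ring of five atoms running C7, N8, N9, C3, C1 and back to C7, and one nitrogen-nitrogen double bond in it. C7 keeps its hydrogen and the ester group. C3 keeps the methyl group and the nitro group. C1 is the ring's methylene, standing between the two substituted carbons, and both C7 and C3 are drawn as stereocentres.

Counted from the complex of the two partners, the energies are electronic, at B3LYP-D3(BJ)/def2-SVP in the gas phase; how far a bond has come is measured by the share made of its change in Wiberg bond order from end to end of the path. 18.3 kcal/mol up to the saddle point, -16.5 kcal/mol from end to end of the path. The saddle point has C7-C1 at 2.11 Å (bond order 0.42) and N9-C3 at 2.38 Å (bond order 0.23). At the saddle point the two forming bonds have come 34% of their way on the mean; its class, 657 steps computed alike, has a median of 34%, with eight of ten from 27% to 39%: this step lies inside that span. Cut in two at their median reaction energy, -23.3 kcal/mol, these steps part so: the more downhill half has its saddle points at a median of 32%, the other half at 37%: in this class the bonds have come less far at the saddle points of the more downhill steps; this step is of the less downhill half. Taken class by class, 87 classes computed alike: the classes' saddle points lie at a median of 27% in the third with the most downhill median reaction energies (-107.9 kcal/mol to -31.5 kcal/mol), 39% in the middle third, 51% in the third at the uphill end (-9.5 kcal/mol to +39.7 kcal/mol); this step's class, at -23.3 kcal/mol, belongs to the middle third; for related steps textbooks know this direction, the more downhill the earlier the saddle point, as the Hammond postulate. For steps of this kind the more reliable ωB97M-V/def2-TZVP puts the reaction energy about 8 kcal/mol lower than B3LYP-D3(BJ)/def2-SVP does, which would make it about -24 kcal/mol for this step. At ωB97M-V/def2-TZVP the median reaction energy for this step's class would be about -31 kcal/mol in place of -23.3 kcal/mol.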